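`c1ccc([CH2:6][S:5][S@@:2](C2CCC2)=[O:8])cc1`

A ring of five atoms, H6, C6, S5, S2 and O8, carries every change of bonds in `c1ccc([CH2:6][S:5][S@@:2](C2CCC2)=[O:8])cc1>>C1CC([S:2][OH:8])C1.c1ccc([CH:6]=[S:5])cc1`. Reading the two sides of the drawing, H6 leaves C6 and ends on O8: the H6-O8 bond forms and the H6-C6 bond breaks. The S5-S2 bond breaks as well, which parts the molecule into two. In the fragment that keeps the benzene ring, C6-S5 rises to a double bond; in the fragment that keeps the four-membered ring, S2-O8 drops to a single bond. The step drawn here, read from left to right, is a syn elimination of a thiosulfinate over five centres, giving a thiocarbonyl compound and a sulfenic acid.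

How high is the barrier of this step, and what does the word barrier mean for it? Which kind of energy is being quoted, and from which zero is it counted? Unless something else is named, barriers are counted from the reactant at its lowest located minimum and given in electronic energy, in the gas phase, at ωB97M-V/def2-TZVP//B3LYP-D3(BJ)/def2-SVP. The bare electronic energy is the place to begin: the calculation gives the step a 26.3 kcal/mol barrier in electronic energy above the reactant at its lowest located minimum at ωB97M-V/def2-TZVP//B3LYP-D3(BJ)/def2-SVP in the gas phase. With zero-point energy in the count, the same saddle point shows a 22.8 kcal/mol barrier in electronic energy with zero-point energy above the reactant at its lowest located minimum at ωB97M-V/def2-TZVP//B3LYP-D3(BJ)/def2-SVP in the gas phase. The next kind is enthalpy, with a 22.5 kcal/mol barrier in enthalpy above the reactant at its lowest located minimum at ωB97M-V/def2-TZVP//B3LYP-D3(BJ)/def2-SVP in the gas phase.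

The free energy of activation is the difference in Gibbs free energy between the transition state and the starting point of the count. For this step, that quantity comes out as a 23.2 kcal/mol barrier in free energy (harmonic, 1 atm) above the reactant at its lowest located minimum at ωB97M-V/def2-TZVP//B3LYP-D3(BJ)/def2-SVP in the gas phase. Seen as a shift, going from electronic energy to free energy (harmonic, 1 atm) at B3LYP-D3(BJ)/def2-SVP in the gas phase lowers the barrier, counted from the reactant at its lowest located minimum, by 3.1 kcal/mol. A different treatment of the low modes leaves the step with a 23.2 kcal/mol barrier in free energy (low modes after Grimme, 1 atm) above the reactant at its lowest located minimum at ωB97M-V/def2-TZVP//B3LYP-D3(BJ)/def2-SVP in the gas phase. The standard state is the remaining setting, and in the harmonic form the step has a 23.2 kcal/mol barrier in free energy (harmonic, 1 M) above the reactant at its lowest located minimum at ωB97M-V/def2-TZVP//B3LYP-D3(BJ)/def2-SVP in the gas phase. The final combination of both settings gives a 23.2 kcal/mol barrier in free energy (low modes after Grimme, 1 M) above the reactant at its lowest located minimum at ωB97M-V/def2-TZVP//B3LYP-D3(BJ)/def2-SVP in the gas phase.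

From where does the count start? One molecule enters on the left of the drawing, so there are no separated partners to count from. The path itself begins in a minimum, and that point is a zero of its own. Taken from there, the step has a 26.3 kcal/mol barrier in electronic energy above the minimum at the reactant end of the path at ωB97M-V/def2-TZVP//B3LYP-D3(BJ)/def2-SVP in the gas phase.

Where does the step lead? It ends in `OSC1CCC1` and `S=Cc1ccccc1`. The step has a reaction energy that comes to 15.4 kcal/mol in electronic energy between the minima at the two ends of the path at ωB97M-V/def2-TZVP//B3LYP-D3(BJ)/def2-SVP in the gas phase. It also has a reaction energy that comes to 4.2 kcal/mol in electronic energy between the minima at the two ends of the path at B3LYP-D3(BJ)/def2-SVP in the gas phase.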